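What stands at the reactant end of the path, before any bond has started to change? It is a single molecule, and the whole step is drawn as `CC(C)(c1ccccc1F)[CH:3]=[O+:4][BH3-:6]>>CC(C)(c1ccccc1F)[CH2:3][O:4][BH2:6]`. The step drawn here, read from left to right, is a hydride shift from boron to carbon in the Lewis adduct of a borane and a carbonyl compound.

How is the boron end of that molecule built? The boron atom B6 carries three hydrogens, H6 among them, and a single bond to O4. O4 is joined to C3 by a double bond. As drawn, O4 bears a formal positive charge and B6 a formal negative charge. Apart from O4, B6 bears hydrogens alone, and O4 has no neighbours other than B6 and C3.

Which groups stand at the carbon end? C3 carries one hydrogen of its own, and its remaining neighbour is a quaternary carbon. That quaternary carbon bears two methyl groups and a benzene ring. The ring has a fluorine on the carbon next to the one bound to the quaternary carbon. These groups all hang on C3 through that one carbon.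

Which bonds change in the drawing? H6 is the atom that moves, from boron to carbon. B6-H6 breaks and H6-C3 forms. C3-O4 drops to a single bond. The link between B6 and O4 is drawn as a single bond on both sides.

What is left at the product end? The product is `[BH2:6][O:4][CH2:3]C(C)(C)c1ccccc1F`, and it holds the same atoms as the reactant, still in one molecule. C3 now carries two hydrogens, the former H6 and the one it had from the start, and has single bonds to O4 and to the quaternary carbon. O4 has two single bonds, one to C3 and one to B6. B6 keeps two hydrogens and its bond to O4. As drawn in the product, O4 and B6 are formally neutral. The methyl groups, the benzene ring and the fluorine stand as they stood in the reactant.

How far along the way from this reactant to this product does the saddle point stand, and where does that place the step among others of its class?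

A bond's progress is the share made of its change in Wiberg bond order from end to end of the path; the energies, electronic, in the gas phase, at B3LYP-D3(BJ)/def2-SVP, count from the minimum at the reactant end of the path. The step has a barrier of 15.2 kcal/mol and a reaction energy of -37.5 kcal/mol. The saddle point in numbers: H6-C3 2.09 Å (bond order 0.06) and B6-H6 1.24 Å (bond order 0.88).

On the mean the two forming and breaking bonds have come 7% of their way at the saddle point; the 238 steps of its class computed alike show a median of 9%, eight of ten between 5% and 13%: this step lies inside that span. Up to a reaction energy of -37.7 kcal/mol, their median, these steps make up the more downhill half, with saddle points at a median of 11%; the other half at 8%: 3 points apart, the more downhill half the further along, but step by step the tie is weak (a correlation of -0.25 between reaction energy and progress; short of -0.50): in this class the two halves do not part clearly; this step is of the less downhill half. Beside two other classes computed alike, from the most downhill on, each with its median reaction energy and the median of how far the bonds have come at its saddle points: this step's own class, 238 steps: -37.7 kcal/mol, 9%; 185 steps of the kind a 4 pi electrocyclic ring closure of a pentadienyl cation: -20.9 kcal/mol, 29%; 184 steps of the kind a [1,5]-sigmatropic shift of an acyl group around a cyclopentadiene ring: -2.7 kcal/mol, 49%. A next step of this step's class has 4 points to allow for around the class's median: eight of ten or more of its steps keep within that.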